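Here is the step as drawn, and you can read the groups on the reacting atoms straight off it: `CC[C:6](=[O:5])/[C:1](Cl)=[C:2](/C)[O:4][Si:7](C)(C)C>>CC/[C:6]([O:5][Si:7](C)(C)C)=[C:1](\Cl)[C:2](C)=[O:4]`. As drawn, from left to right, this step is a 1,5-shift of a silyl group between the two oxygens of a silyl enol ether of a 1,3-dicarbonyl compound.

What do you see on the left? C1 bears a chlorine atom and links C2 to C6. C1 and C2 share the carbon-carbon double bond. C2 also carries a methyl group and O4. C6 carries an ethyl group and is a carbonyl carbon, doubly bonded to O5. O4 holds the silicon, Si7, and Si7 bears three methyl groups. Is there a ring in this molecule? No: the reactant and the product are both open chains as drawn. Follow the chain from one oxygen to the other and you pass O4, C2, C1, C6 and O5, with the silyl group at the O4 end.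

Which bonds change? At silicon, O4-Si7 breaks and O5-Si7 forms, and Si7 keeps its three methyl groups. Along the chain, C2-O4 rises to a double bond and O5-C6 drops to a single bond. Between the carbons, C1-C2 drops to a single bond and C6-C1 rises to a double bond. What is new on the right? C2 is now the carbonyl carbon, and the silyl enol ether sits at the other end of the chain, with its double bond joining C6 to C1. The chlorine atom stays on C1, the methyl group on C2 and the ethyl group on C6.

Gas phase, electronic energies, barriers from the reactant at its lowest located minimum; the geometries come from B3LYP-D3(BJ)/def2-SVP. This step's barrier reads 11.5 kcal/mol at M06-2X/def2-TZVP and 9.9 kcal/mol at ωB97M-V/def2-TZVP, a move by -1.6 kcal/mol. Of its class 96 steps are computed alike: for them that move has a median of -1.3 kcal/mol, and eight of ten lie between -1.8 kcal/mol and -0.6 kcal/mol: this step lies inside that span. For a next step of this class computed alike: add the class's median to the barrier at M06-2X/def2-TZVP and allow for 0.7 kcal/mol: in eight of ten or more of these steps the sum lay that near the barrier at ωB97M-V/def2-TZVP. On this step itself 11.5 kcal/mol with the median added gives 10.2 kcal/mol, 0.3 kcal/mol from the 9.9 kcal/mol at ωB97M-V/def2-TZVP: within that allowance; with nothing added the two barriers lie 1.6 kcal/mol apart; this step is one of the 96 steps counted.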